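`C[N+:3]([B-:1](F)(F)[CH2:2][C:7](c1c(F)c(F)c(F)c(F)c1F)=[CH2:6])=[CH2:8]>>C[N:3]([B:1](F)F)[CH2:8][CH2:6][C:7](c1c(F)c(F)c(F)c(F)c1F)=[CH2:2]`

`C[N+:3]([B-:1](F)(F)[CH2:2][C:7](c1cccnc1)=[CH2:6])=[CH2:8]>>C[N:3]([B:1](F)F)[CH2:8][CH2:6][C:7](c1cccnc1)=[CH2:2]`

Read from left to right, both reactions drawn here are of one class: each is a transfer of the allyl group from boron to the imine carbon within the adduct of an allylborane with an imine, over a ring of six, giving an aminoborane.

The pentafluorophenyl member and the 3-pyridyl member share one reacting framework. In each reactant, B1 carries two fluorines and the methylene carbon C2, and it is bonded to N3, which bears a methyl group and a double bond to the methylene carbon C8; formally, N3 is positive and B1 negative. C2 is bonded to C7, and C7 is doubly bonded to the terminal methylene carbon C6. The six atoms C8, N3, B1, C2, C7 and C6 thus form a chain whose two ends are C8 and C6. In both reactions the new bond C6-C8 forms and C2-B1 breaks. C6-C7 drops to a single bond, C7-C2 rises to a double bond, and N3-C8 drops to a single bond. The one changed group is the substituent on C7. The pentafluorophenyl member bears there a ring of six carbons with a fluorine on each of the five positions open to one; the 3-pyridyl member bears a six-membered ring holding one nitrogen atom, separated by one ring carbon from the carbon attached to C7. Neither the forming nor the breaking bond ends on C7: the group stands on the atom between C2 and C6, each of which is an end of one of those two bonds. The products are aminoboranes without formal charges. In each, N3 bears its methyl group, B1 with its two fluorines, and C8; C8 is bonded to C6, C6 to C7, and C7, which keeps the changed group, is doubly bonded to the methylene carbon C2.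

Electronic energy and the gas phase apply to every barrier here; at 1.0 kcal/mol or less a gap counts as too close to call; both members' barriers are counted from the reactant at its lowest located minimum; one set of geometries, from B3LYP-D3(BJ)/def2-SVP, serves both levels. The pentafluorophenyl member's barrier stands at 8.6 kcal/mol and the 3-pyridyl member's at 4.0 kcal/mol at B3LYP/def2-SVP, a gap of 4.6 kcal/mol with the 3-pyridyl member as the lower. At B3LYP-D3(BJ)/def2-SVP the barrier is 7.1 kcal/mol for the pentafluorophenyl member and 4.2 kcal/mol for the 3-pyridyl member: the 3-pyridyl member has the lower barrier, by 2.9 kcal/mol. Set against B3LYP/def2-SVP, B3LYP-D3(BJ)/def2-SVP moves the pentafluorophenyl member's barrier by -1.5 kcal/mol and the 3-pyridyl member's by +0.2 kcal/mol; the gap, the 3-pyridyl member's barrier less the pentafluorophenyl member's, goes from -4.6 kcal/mol to -2.9 kcal/mol: a move of 1.7 kcal/mol. Over 101 counted pairs, made of 97 reactions of this class, by size, the median move is 1.5 kcal/mol for a barrier and 0.3 kcal/mol for a gap, and eight gaps of ten move by 1.1 kcal/mol or less; among the 73 pairs with a called gap at B3LYP/def2-SVP the order is the same at B3LYP-D3(BJ)/def2-SVP for 64, the other way round for none and too close to call for 9; this pair is one of those counted. Should a further pair of this class come up, the gap at B3LYP-D3(BJ)/def2-SVP is usually found within 1.1 kcal/mol of the gap at B3LYP/def2-SVP; a barrier by itself moves by 1.5 kcal/mol in the median, at least twice as far as a gap (0.3 kcal/mol); the 1.1 kcal/mol comes from the spread of the gaps' moves and says nothing of the error of either level. This pair's own move of the gap, 1.7 kcal/mol, lies beyond the 1.1 kcal/mol that covers eight cases of ten; the pair's order holds: the 3-pyridyl member has the lower barrier at B3LYP/def2-SVP and at B3LYP-D3(BJ)/def2-SVP.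

How often such an estimate holds was counted on some computed cases of the class; for further cases it may hold less often.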